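What barrier does the step below have at each of three levels of theory, on a single set of optimised structures?

The ring of atoms in which the bonds change has five members at the saddle point of `c1ccc([CH:6]=[N+:2]=[N-:5])cc1.C[C:3]#[C:9]C(F)(F)F>>C[C:3]1=[C:9](C(F)(F)F)[N:5]=[N:2][C@H:6]1c1ccccc1`: C6, N2, N5, C9 and C3, in that order around the ring. The step drawn here, read from left to right, is a 1,3-dipolar cycloaddition of a diazo compound to an alkyne.

The phenyl group and one hydrogen stand on C6, which is bonded to N2, and N2 is bonded to the end nitrogen N5. In the other molecule a triple bond joins C3, which carries the methyl group, to C9, which carries the trifluoromethyl group. Two bonds form, C6-C3 and N5-C9. C6-N2 drops to a single bond, and C3-C9 is drawn as a double bond in the product.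

The saddle point and the minima on both sides were optimised at B3LYP-D3(BJ)/def2-SVP. The other two levels, ωB97X-D/def2-SVP and ωB97M-V/def2-TZVP, are single points on those geometries. What does going from the geometry's own level to each of these do to the barrier? How high is the barrier at each of the three? And what is the reaction energy at each?

Unless the sentence names something else, read every energy as electronic energy at B3LYP-D3(BJ)/def2-SVP in the gas phase and every barrier as measured from the separated molecules.

The level that keeps the basis set of the geometry's own level comes first. In electronic energy in the gas phase, the change from B3LYP-D3(BJ)/def2-SVP to ωB97X-D/def2-SVP//B3LYP-D3(BJ)/def2-SVP raises the barrier, counted from the separated molecules, by 2.7 kcal/mol. The remaining level replaces both the functional and the basis set. In electronic energy in the gas phase, the change from B3LYP-D3(BJ)/def2-SVP to ωB97M-V/def2-TZVP//B3LYP-D3(BJ)/def2-SVP raises the barrier, counted from the separated molecules, by 2.8 kcal/mol.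

Now the barriers themselves, in that order, starting from the geometry's own level. The step faces a barrier that comes to 10.8 kcal/mol above the separated molecules, in electronic energy at B3LYP-D3(BJ)/def2-SVP in the gas phase. Next comes a barrier that comes to 13.5 kcal/mol above the separated molecules, in electronic energy at ωB97X-D/def2-SVP//B3LYP-D3(BJ)/def2-SVP in the gas phase. The calculation then arrives at a barrier that comes to 13.6 kcal/mol above the separated molecules, in electronic energy at ωB97M-V/def2-TZVP//B3LYP-D3(BJ)/def2-SVP in the gas phase.

The two ends of the step remain, with the levels in the same order. The step has a -50.4 kcal/mol reaction energy between the separate, relaxed molecules of the two sides, in electronic energy at B3LYP-D3(BJ)/def2-SVP in the gas phase. Next stands a -57.5 kcal/mol reaction energy between the separate, relaxed molecules of the two sides, in electronic energy at ωB97X-D/def2-SVP//B3LYP-D3(BJ)/def2-SVP in the gas phase. The calculation closes with a -54.8 kcal/mol reaction energy between the separate, relaxed molecules of the two sides, in electronic energy at ωB97M-V/def2-TZVP//B3LYP-D3(BJ)/def2-SVP in the gas phase.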